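A: The forecaster had the structures, the bonds that change, the level and the medium in front of it, and it had no number of the calculation. The step as drawn is `CS[C:5](=[S:3])[O:1][C@@H:4](C)[CH2:2]CC=O>>CS[C:5]([SH:3])=[O:1].C/[CH:4]=[CH:2]\CC=O`.

B: What sort of step is that?

A: The step drawn here, read from left to right, is a Chugaev elimination.

B: And what can anyone read off the drawing?

A: H2-S3 forms, while H2-C2 and C4-O1 break. C2-C4 rises to a double bond, O1-C5 rises to a double bond, and C5-S3 drops to a single bond.

B: What did the forecaster make of that?

A: The forecaster pictured a cyclic transition state with a ring of six atoms, where S3 would reach back for H2 as O1 let go of C4. The forecaster judged that this should cost more than a process helped by charge, and it judged that the cost should stay below simple homolysis of the carbon-oxygen bond.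

B: Would the substituents matter to that cost?

A: The forecaster reasoned that the aldehyde would be too remote to help the forming alkene. The forecaster argued that the cis alkene should bring the methyl on C4 and the chain on C2 to the same side, and it reasoned that the eclipsing would push the barrier up.

B: And the transition state itself?

A: The forecaster thought sulfur a soft, large acceptor with a long equilibrium bond to hydrogen. It expected a noticeably stretched carbon-hydrogen bond at the saddle point, and it expected the sulfur-hydrogen distance to be still well beyond its final value. The forecaster reasoned that hydrogen transfer should run roughly in step with carbon-oxygen cleavage, and it concluded that the transition state would be central.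

B: Then to the calculation. How high is the climb?

A: The level is ωB97M-V/def2-TZVP//B3LYP-D3(BJ)/def2-SVP in the gas phase, the energies are given in electronic energy and a barrier is counted from the minimum at the reactant end of the path, unless something else is named. The calculation gives a barrier of 32.9 kcal/mol at ωB97M-V/def2-TZVP//B3LYP-D3(BJ)/def2-SVP in the gas phase, in electronic energy, above the minimum at the reactant end of the path. The blind forecast of 35.0 kcal/mol for the barrier in electronic energy above the minimum at the reactant end of the path at ωB97M-V/def2-TZVP//B3LYP-D3(BJ)/def2-SVP in the gas phase proved 2.1 kcal/mol too high.

B: And the two ends of the path?

A: Between them the step has a reaction energy of 4.5 kcal/mol at ωB97M-V/def2-TZVP//B3LYP-D3(BJ)/def2-SVP in the gas phase, in electronic energy, between the minima at the two ends of the path.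

B: Take the hydrogen next, starting from the carbon that gives it up.

A: The optimised structures have H2-C2 at 1.10 Å at the reactant end of the path and H2-C2 at 1.22 Å at the transition state. The forecast of 1.38 Å for H2-C2 proved 0.16 Å too long.

B: Now the sulfur that receives it.

A: Here the calculation places H2-S3 at 1.36 Å at the product end of the path and H2-S3 at 1.86 Å at the transition state. The forecast of 1.70 Å for H2-S3 proved 0.16 Å too short.

B: What about the bond to the oxygen?

A: Its two computed values are C4-O1 at 1.47 Å at the reactant end of the path and C4-O1 at 2.17 Å at the transition state. The same structure has an angle H2-C2-C4-O1 of -9° at the transition state.

B: Lengths alone leave the bond orders open. What do those look like?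

A: The charges are IAO charges and the bond orders are of Wiberg's kind, in the IAO basis, at B3LYP-D3(BJ)/def2-SVP. The computed saddle structure carries a C2-C4 bond order of 1.28 at the transition state, an O1-C5 bond order of 1.54 and a C5-S3 bond order of 1.28. The oxygen appears as O1 with a charge of -0.31 e at the reactant end of the path and O1 with a charge of -0.45 e at the transition state.

B: How far has each of the three drawn bonds come?

A: C4-O1 stands at 71% of its change in bond order, H2-C2 stands at 36% of its change in bond order and H2-S3 stands at 31% of its change in bond order. At the transition state, H2-C2 is less advanced than C4-O1, and at the transition state, C4-O1 is further along than H2-S3. Hydrogen transfer thus lags behind carbon-oxygen cleavage, whereas the forecaster had expected the two to run roughly in step. On average the three forming and breaking bonds stand at 46% of their change in bond order at the transition state.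

B: And along the whole path?

A: Along the path the bonds change in one stage. The blind forecast that the transition state would be central holds: the saddle point is central.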